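Which atoms of these two molecules end up bonded to each other, and what does each of those atoms carry?

Let us take it slowly and begin with the groups at the reacting atoms, in the reaction as drawn: `N#Cc1ccc([C:9]#[N+:4][S-:5])cc1.C[C:8]#[C:3]Br>>C[c:8]1[c:9](-c2ccc(C#N)cc2)[n:4][s:5][c:3]1Br`.

As drawn, from left to right, this step is a 1,3-dipolar cycloaddition of a nitrile sulfide to an alkyne.

The nitrile sulfide is `N#Cc1ccc([C:9]#[N+:4][S-:5])cc1`. Its carbon, C9, carries a benzene ring, and that ring has a cyano group at the para position. C9 is triple-bonded to N4, which bears a formal plus charge, and N4 is bonded to S5, which bears a formal minus charge.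

The alkyne is `C[C:8]#[C:3]Br`. C8 carries a methyl group, C3 carries the bromine, and a triple bond joins C8 to C3. Each molecule offers two ends to the other: C9 and S5 on the nitrile sulfide, C8 and C3 on the alkyne.

The product is `C[c:8]1[c:9](-c2ccc(C#N)cc2)[n:4][s:5][c:3]1Br`, and it holds a five-membered ring. Going round that ring, the atoms are C9, N4, S5, C3 and C8. Two bonds are new on this side, and none is gone. C9-C8 forms, and it joins the carbon with the benzene ring to the carbon with the methyl group. S5-C3 forms, and it joins the sulfur to the carbon with the bromine. In the drawing, C9-N4 and C8-C3 are triple bonds on the reactant side and bonds of the ring on the product side. The formal charges on N4 and S5 appear on the reactant side alone.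

All energies are electronic energies in the gas phase; by reaction energy is meant the difference between the separate, relaxed molecules of the two sides; the geometries come from B3LYP-D3(BJ)/def2-SVP and stay the same at both levels. For this step the calculation gives a reaction energy of -70.9 kcal/mol at B3LYP/def2-SVP and of -80.9 kcal/mol at B3LYP-D3(BJ)/def2-SVP; that is a shift of -10.0 kcal/mol. For this class (396 counted steps), the median shift is -8.8 kcal/mol and eight of ten fall between -10.6 kcal/mol and -7.0 kcal/mol; among those counted, this step lies inside that span. With a further step of this class in hand, its reaction energy at B3LYP/def2-SVP less 8.8 kcal/mol stands for the one at B3LYP-D3(BJ)/def2-SVP; the margin is 1.8 kcal/mol (how far the span above reaches from its median); such a margin covers the move from one level to the other and says nothing of the error left at the second. Worked on this step, -70.9 kcal/mol less 8.8 kcal/mol makes -79.7 kcal/mol, where B3LYP-D3(BJ)/def2-SVP gives -80.9 kcal/mol; the difference, 1.2 kcal/mol, is inside the margin. With the geometries unchanged, a better level, ωB97M-V/def2-TZVP, gives this step a reaction energy of -89.4 kcal/mol.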